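`CC[C:1](C)=[N+:3]=[N-:8].N#CC[CH:4]=[CH2:7]`

Which bonds are made and which are broken among C1, N3, N8, C4 and C7 in `CC[C:1](C)=[N+:3]=[N-:8].N#CC[CH:4]=[CH2:7]>>CC[C@@:1]1(C)[N:3]=[N:8][C@H:4](CC#N)[CH2:7]1`? As drawn, from left to right, this step is a 1,3-dipolar cycloaddition of a diazo compound to an alkene.

Two bonds are new: C1-C7 and N8-C4. Each joins an atom of one molecule to an atom of the other. Nothing breaks outright, and the atoms joined in the reactants remain joined. C1-N3 drops to a single bond, and C7-C4 drops to a single bond. N3-N8 is drawn as a double bond on both sides of the arrow.

What does the diazo compound bring? In `CC[C:1](C)=[N+:3]=[N-:8]`, C1, N3 and N8 form a chain of three atoms. C1 bears a methyl group and an ethyl group and carries no hydrogen. N3 has the formal positive charge and N8 the formal negative charge. N8 is terminal, and its one neighbour is N3.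

What does the alkene bring? In `N#CC[CH:4]=[CH2:7]`, the double bond lies between C4 and C7. C7 is a methylene end with two hydrogens. C4 bears one hydrogen and a cyanomethyl group, whose methylene carbon carries the cyano group. That cyano group is on neither list of changing bonds.

Which end meets which? C1, with its two alkyl groups, meets the methylene end C7. The terminal nitrogen N8 meets C4, the carbon with the cyanomethyl group.

What is new in the product `CC[C@@:1]1(C)[N:3]=[N:8][C@H:4](CC#N)[CH2:7]1`? It holds a new five-membered ring and no formal charges. C1 and C4 are now stereocentres, each with the configuration as drawn.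

The geometries come from B3LYP-D3(BJ)/def2-SVP; the barriers, electronic energies in the gas phase, count from the separated molecules. At B3LYP/def2-SVP this step's barrier is 13.7 kcal/mol, at B3LYP-D3(BJ)/def2-SVP 4.8 kcal/mol: a move by -8.9 kcal/mol. For that change the class's median is -8.4 kcal/mol over 633 steps computed alike; eight of ten lie between -10.2 kcal/mol and -6.8 kcal/mol; this step lies inside that span. Add the class's median to a barrier at B3LYP/def2-SVP: in eight of ten or more of these steps the sum lay within 1.8 kcal/mol of the barrier at B3LYP-D3(BJ)/def2-SVP; on a next step of the class allow for as much. For this step too the sum came within the allowance: 5.3 kcal/mol, 0.5 kcal/mol from its barrier at B3LYP-D3(BJ)/def2-SVP.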